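Two bonds have to be made in `C[Si](C)(C)[N:8]=[N+:1]=[N-:6].c1cc(C[C:9]#[CH:4])co1>>C[Si](C)(C)[n:8]1[n:1][n:6][cH:4][c:9]1Cc1ccoc1`: N8-C9 and N6-C4. Each runs from an end of the azide chain to an end of the carbon-carbon triple bond. N8 carries the trimethylsilyl group, and N6 is the bare terminal nitrogen of `C[Si](C)(C)[N:8]=[N+:1]=[N-:6]`. C4 is the alkyne carbon that keeps its hydrogen, and C9 carries the methylene link to the furan ring of `[CH:4]#[C:9]Cc1ccoc1`. In the drawn product, N8, N1, N6, C4 and C9 make up one new ring of five atoms, with N8 bonded directly to C9. No bond comes apart as drawn: N8-N1, N1-N6 and C9-C4 remain as links of the new ring.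

As drawn, from left to right, this step is a 1,3-dipolar cycloaddition of an azide to an alkyne.

The saddle point and the minima on both sides were optimised at B3LYP-D3(BJ)/def2-SVP, and at the saddle point the reacting atoms form a ring of five atoms. Every other level here is a single point on those structures. Anyone planning to make this triazole has two open questions. How high is the barrier at the geometry's own level? And how far does that number differ when the same structures go to other levels?

Energies are given in electronic energy at B3LYP-D3(BJ)/def2-SVP in the gas phase and a barrier is counted from the separated molecules, unless something else is named. For the climb to the saddle point, the calculation has a 13.3 kcal/mol barrier above the separated molecules, in electronic energy at B3LYP-D3(BJ)/def2-SVP in the gas phase. The whole step comes out with a reaction energy of -69.3 kcal/mol between the separate, relaxed molecules of the two sides, in electronic energy at B3LYP-D3(BJ)/def2-SVP in the gas phase.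

What does B3LYP/def2-SVP make of the same structures? A single point there returns a 24.2 kcal/mol barrier above the separated molecules, in electronic energy at B3LYP/def2-SVP//B3LYP-D3(BJ)/def2-SVP in the gas phase. For the whole step it returns a reaction energy of -58.4 kcal/mol between the separate, relaxed molecules of the two sides, in electronic energy at B3LYP/def2-SVP//B3LYP-D3(BJ)/def2-SVP in the gas phase. From B3LYP-D3(BJ)/def2-SVP to B3LYP/def2-SVP//B3LYP-D3(BJ)/def2-SVP the barrier, counted from the separated molecules, rises by 10.9 kcal/mol; both barriers are in electronic energy in the gas phase.

And what about the other basis set, B3LYP/6-31G(d)? Here the step needs a 22.5 kcal/mol barrier above the separated molecules, in electronic energy at B3LYP/6-31G(d)//B3LYP-D3(BJ)/def2-SVP in the gas phase. Its overall balance is a reaction energy of -60.7 kcal/mol between the separate, relaxed molecules of the two sides, in electronic energy at B3LYP/6-31G(d)//B3LYP-D3(BJ)/def2-SVP in the gas phase. From B3LYP-D3(BJ)/def2-SVP to B3LYP/6-31G(d)//B3LYP-D3(BJ)/def2-SVP the barrier, counted from the separated molecules, rises by 9.2 kcal/mol; both barriers are in electronic energy in the gas phase.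

Two levels remain, each with its own functional and with a triple-zeta basis set. The saddle point now stands at a 22.7 kcal/mol barrier above the separated molecules, in electronic energy at M06-2X/def2-TZVP//B3LYP-D3(BJ)/def2-SVP in the gas phase. The two ends of the step are separated by a reaction energy of -64.6 kcal/mol between the separate, relaxed molecules of the two sides, in electronic energy at M06-2X/def2-TZVP//B3LYP-D3(BJ)/def2-SVP in the gas phase. From B3LYP-D3(BJ)/def2-SVP to M06-2X/def2-TZVP//B3LYP-D3(BJ)/def2-SVP the barrier, counted from the separated molecules, rises by 9.4 kcal/mol; both barriers are in electronic energy in the gas phase.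

The final single points give a 22.1 kcal/mol barrier above the separated molecules, in electronic energy at ωB97X-D/def2-TZVP//B3LYP-D3(BJ)/def2-SVP in the gas phase. Between the two sides they give a reaction energy of -67.4 kcal/mol between the separate, relaxed molecules of the two sides, in electronic energy at ωB97X-D/def2-TZVP//B3LYP-D3(BJ)/def2-SVP in the gas phase. From B3LYP-D3(BJ)/def2-SVP to ωB97X-D/def2-TZVP//B3LYP-D3(BJ)/def2-SVP the barrier, counted from the separated molecules, rises by 8.8 kcal/mol; both barriers are in electronic energy in the gas phase.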